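`CC(=O)c1ccc([C@@H:6]2[CH:7]=[CH:4][CH2:5][N:8]=[N:3]2)cc1>>CC(=O)c1ccc(/[CH:6]=[CH:7]/[CH:4]=[CH2:5])cc1.[N:8]#[N:3]`

`c1cc([C@H:6]2[CH:7]=[CH:4][CH2:5][N:8]=[N:3]2)co1>>c1cc(/[CH:6]=[CH:7]/[CH:4]=[CH2:5])co1.[N:3]#[N:8]`

The two reactions shown share their class: either one, taken from left to right as drawn, is a retro-Diels-Alder loss of dinitrogen from a 3,6-dihydropyridazine to a diene.

One change between the two structures: the group on C6, which is 4-acetylphenyl in the 4-acetylphenyl member and 3-furyl in the 3-furyl member. Left-hand side, each member: one molecule, a six-membered ring of C6, C7, C4, C5, N8 and N3, with double bonds between C7 and C4 and between N8 and N3. C6 carries the group and one hydrogen; C5 carries two hydrogens. Right-hand side, each member: two molecules, a diene chain running C6, C7, C4, C5 and a molecule of dinitrogen made of N8 and N3.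

Bond changes, the same for both members. C6-N3 and C5-N8 break, which leaves the carbon chain and the two nitrogens as separate molecules. C6-C7 rises to a double bond, and C4-C5 rises to a double bond. C7-C4 drops to a single bond. N8-N3 is double on the left and triple on the right.

Where the group sits: directly on C6 on the left, so on an atom whose bonds change, with N3 and C7 as its ring neighbours. On the right it stands on C6 again, now the end carbon of the diene, and C5 is the chain's other end, a methylene.

Only the level changes; the reaction energies stay electronic and in the gas phase; two reaction energies within 1.0 kcal/mol of each other are too close to call; otherwise the more negative one is named as the lower; at neither level is a structure relaxed again: reactants and products stand as optimised at B3LYP-D3(BJ)/def2-SVP; a reaction energy is, for both members, the difference between the separate, relaxed molecules of the two sides, left-hand side subtracted from right-hand side.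

For the reaction energy at B3LYP-D3(BJ)/def2-SVP the calculation returns -38.2 kcal/mol for the 4-acetylphenyl member and -39.1 kcal/mol for the 3-furyl member; with a difference of 0.9 kcal/mol no lower member is named.

At ωB97M-V/def2-TZVP, -41.1 kcal/mol is computed as the reaction energy of the 4-acetylphenyl member, -42.2 kcal/mol as that of the 3-furyl member; the two differ by 1.1 kcal/mol, with the 3-furyl member the lower.

The difference, the 3-furyl member's reaction energy less the 4-acetylphenyl member's, is itself a reaction energy: that of a formal exchange, the 3-furyl member's reaction run forwards and the 4-acetylphenyl member's run backwards.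

From B3LYP-D3(BJ)/def2-SVP to ωB97M-V/def2-TZVP, -2.9 kcal/mol is the shift of the 4-acetylphenyl member's reaction energy and -3.1 kcal/mol that of the 3-furyl member's; the difference reads -0.9 kcal/mol at B3LYP-D3(BJ)/def2-SVP and -1.1 kcal/mol at ωB97M-V/def2-TZVP and so changes by 0.2 kcal/mol.

Within the class (315 counted pairs from 253 reactions), by size, reaction energies shift by 4.5 kcal/mol in the median and differences change by 0.5 kcal/mol; eight in ten differences change by no more than 1.2 kcal/mol; 240 pairs can be ranked at B3LYP-D3(BJ)/def2-SVP, and at ωB97M-V/def2-TZVP the ranking is unchanged in 201, reversed in none and lost, as too close, in 39; this pair is one of the pairs counted for the class.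

Looking ahead to the next pair of this class, take the difference as it stands at B3LYP-D3(BJ)/def2-SVP and use that value at ωB97M-V/def2-TZVP: eight pairs out of ten stay within 1.2 kcal/mol; the ranking is kept in 201 of 240 ranked pairs; for a single reaction energy the median shift is 4.5 kcal/mol: at least twice a difference's 0.5 kcal/mol; whether either level is right in itself, these counts do not say.

The rule, applied to this pair, misses by 0.2 kcal/mol, within the 1.2 kcal/mol allowed; no ranking can be given at B3LYP-D3(BJ)/def2-SVP; at ωB97M-V/def2-TZVP the 3-furyl member is the lower.

How often such an estimate holds was counted on some computed cases of the class; for further cases it may hold less often.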